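`C[C:4](=[O:8])[C@@H:2](c1ccncc1)[SiH:1](C)C>>C/[C:4]([O:8][SiH:1](C)C)=[CH:2]\c1ccncc1`

`C[C:4](=[O:8])[C@H:2](c1ccccn1)[SiH:1](C)C>>C/[C:4]([O:8][SiH:1](C)C)=[CH:2]\c1ccccn1`

Each of the two reactions drawn here, read from left to right, is a 1,3-shift of a silyl group from carbon to oxygen.

The single change between the two structures is the group on C2: a 4-pyridyl group in the 4-pyridyl member, a 2-pyridyl group in the 2-pyridyl member. The ring is joined to C2 through a ring carbon. In the 2-pyridyl member the ring nitrogen is bonded directly to that ring carbon; in the 4-pyridyl member it stands opposite that carbon, across the ring. Everything else is common to both molecules. Each reactant is a methyl ketone: C4 carries the methyl group and the carbonyl oxygen O8 and is bonded to C2. C2 bears a hydrogen, the pyridyl ring and the dimethylsilyl group, whose silicon is Si1. In both reactions the Si1-O8 bond forms and the Si1-C2 bond breaks. C2-C4 rises to a double bond and C4-O8 drops to a single bond. The varied group thus stands on a reacting atom, C2, the carbon end of the breaking bond. No bond of the ring stands among those that form or break. Each product is a silyl enol ether, with the dimethylsilyl group on O8 and the hydrogen and pyridyl ring on C2.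

The numbers compared are electronic energies in the gas phase; the two barriers have one kind of zero: the reactant at its lowest located minimum; one set of geometries, from B3LYP-D3(BJ)/def2-SVP, serves both levels; which barrier is the lower is said only for gaps over 1.0 kcal/mol. The 4-pyridyl member comes to a barrier of 28.1 kcal/mol at B3LYP/def2-SVP, the 2-pyridyl member to one of 25.9 kcal/mol; the gap is 2.2 kcal/mol, and the lower barrier is the 2-pyridyl member's. At B3LYP-D3(BJ)/def2-SVP the calculation gives 30.1 kcal/mol for the 4-pyridyl member and 27.0 kcal/mol for the 2-pyridyl member; the gap is 3.1 kcal/mol, and the lower barrier is the 2-pyridyl member's. With the change of level the 4-pyridyl member's barrier moves by +2.0 kcal/mol and the 2-pyridyl member's by +1.1 kcal/mol; the gap, the 2-pyridyl member's barrier less the 4-pyridyl member's, goes from -2.2 kcal/mol to -3.1 kcal/mol: a move of 0.9 kcal/mol. Across 196 counted pairs of 185 reactions in this class, a barrier's move has a median size of 0.7 kcal/mol, a gap's move one of 0.5 kcal/mol, and eight of ten gaps move by no more than 1.2 kcal/mol; the order that is called at B3LYP/def2-SVP, in 139 pairs, stands at B3LYP-D3(BJ)/def2-SVP in 109, is turned round in 2 and is too close to call in 28; the count holds this pair too. As for a further pair of this class, carry the gap over from B3LYP/def2-SVP to B3LYP-D3(BJ)/def2-SVP unchanged and allow 1.2 kcal/mol, which covers eight cases of ten; against a gap's 0.5 kcal/mol, a barrier's own median move is 0.7 kcal/mol: more, but not twice as much; how true either level is lies outside these numbers. Here the gap moves by 0.9 kcal/mol and so lies within the 1.2 kcal/mol that eight of ten keep; the pair's order holds: the 2-pyridyl member has the lower barrier at B3LYP/def2-SVP and at B3LYP-D3(BJ)/def2-SVP.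

How often such an estimate holds was counted on some computed cases of the class; for further cases it may hold less often.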